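`COC[S@:7](C)=O.Clc1ccc([C:1](=[O:2])[O:6][OH:8])cc1`

Sulfur S7 carries a methyl group, the methylene of a methoxymethyl group and one oxygen. In the peracid, O8 is the terminal oxygen of the peroxy group: it holds H8 and is bonded to O6. O6 stands on the carbonyl carbon C1, which also bears O2 and a benzene ring with chlorine at the para position. The step as drawn is `COC[S@:7](C)=O.Clc1ccc([C:1](=[O:2])[O:6][OH:8])cc1>>COC[S@:7](C)(=O)=[O:8].Clc1ccc([C:1]([OH:2])=[O:6])cc1`. The step drawn here, read from left to right, is an oxidation of a sulfoxide to a sulfone by a peracid. The two new bonds are S7-O8 and H8-O2, while O8-H8 and O8-O6 break. O8 thus passes to S7 and H8 passes to O2. C1-O2 drops to a single bond and O6-C1 rises to a double bond.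

The saddle point and the minima on both sides were optimised at B3LYP-D3(BJ)/def2-SVP, and every other level here is a single point on those structures. How high is the barrier of this step, how large is the reaction energy, and what does each level give for these structures? What follows is electronic energy at B3LYP-D3(BJ)/def2-SVP in the gas phase wherever nothing else is named, with each barrier counted from the separated molecules. The calculation gives a barrier of 2.9 kcal/mol in electronic energy above the separated molecules at B3LYP-D3(BJ)/def2-SVP in the gas phase. The step comes with a reaction energy of -55.7 kcal/mol in electronic energy between the separate, relaxed molecules of the two sides at B3LYP-D3(BJ)/def2-SVP in the gas phase.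

What does B3LYP-D3(BJ)/6-31G(d) give? The saddle point stands at a barrier of 2.0 kcal/mol in electronic energy above the separated molecules at B3LYP-D3(BJ)/6-31G(d)//B3LYP-D3(BJ)/def2-SVP in the gas phase. The step carries a reaction energy of -57.7 kcal/mol in electronic energy between the separate, relaxed molecules of the two sides at B3LYP-D3(BJ)/6-31G(d)//B3LYP-D3(BJ)/def2-SVP in the gas phase. In electronic energy in the gas phase, the change from B3LYP-D3(BJ)/def2-SVP to B3LYP-D3(BJ)/6-31G(d)//B3LYP-D3(BJ)/def2-SVP moves the barrier, counted from the separated molecules, by 0.9 kcal/mol, which counts as about the same.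

The next level to ask about is PBE0-D3(BJ)/def2-TZVP. Its single point has a barrier of 9.0 kcal/mol in electronic energy above the separated molecules at PBE0-D3(BJ)/def2-TZVP//B3LYP-D3(BJ)/def2-SVP in the gas phase. For the two sides it has a reaction energy of -73.2 kcal/mol in electronic energy between the separate, relaxed molecules of the two sides at PBE0-D3(BJ)/def2-TZVP//B3LYP-D3(BJ)/def2-SVP in the gas phase. In electronic energy in the gas phase, the change from B3LYP-D3(BJ)/def2-SVP to PBE0-D3(BJ)/def2-TZVP//B3LYP-D3(BJ)/def2-SVP raises the barrier, counted from the separated molecules, by 6.1 kcal/mol.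

Two basis sets then appear with one functional, and ωB97X-D/6-311+G(d,p) comes up for the step. This single point has a barrier of 13.1 kcal/mol in electronic energy above the separated molecules at ωB97X-D/6-311+G(d,p)//B3LYP-D3(BJ)/def2-SVP in the gas phase. Its step comes with a reaction energy of -60.1 kcal/mol in electronic energy between the separate, relaxed molecules of the two sides at ωB97X-D/6-311+G(d,p)//B3LYP-D3(BJ)/def2-SVP in the gas phase. In electronic energy in the gas phase, the change from B3LYP-D3(BJ)/def2-SVP to ωB97X-D/6-311+G(d,p)//B3LYP-D3(BJ)/def2-SVP raises the barrier, counted from the separated molecules, by 10.2 kcal/mol.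

And with ωB97X-D/def2-TZVP? The saddle point stands at a barrier of 15.2 kcal/mol in electronic energy above the separated molecules at ωB97X-D/def2-TZVP//B3LYP-D3(BJ)/def2-SVP in the gas phase. The step carries a reaction energy of -73.9 kcal/mol in electronic energy between the separate, relaxed molecules of the two sides at ωB97X-D/def2-TZVP//B3LYP-D3(BJ)/def2-SVP in the gas phase. In electronic energy in the gas phase, the change from B3LYP-D3(BJ)/def2-SVP to ωB97X-D/def2-TZVP//B3LYP-D3(BJ)/def2-SVP raises the barrier, counted from the separated molecules, by 12.3 kcal/mol.

What remains is ωB97M-V/def2-TZVP. Its single point has a barrier of 15.9 kcal/mol in electronic energy above the separated molecules at ωB97M-V/def2-TZVP//B3LYP-D3(BJ)/def2-SVP in the gas phase. The two sides are separated by a reaction energy of -72.7 kcal/mol in electronic energy between the separate, relaxed molecules of the two sides at ωB97M-V/def2-TZVP//B3LYP-D3(BJ)/def2-SVP in the gas phase. In electronic energy in the gas phase, the change from B3LYP-D3(BJ)/def2-SVP to ωB97M-V/def2-TZVP//B3LYP-D3(BJ)/def2-SVP raises the barrier, counted from the separated molecules, by 13.0 kcal/mol.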